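Both paths open the same four-membered ring, that of the lactone `CC(=O)c1ccc([C@:8]2(C(F)(F)F)[CH2:1][C:9](=O)[O:7]2)cc1`. C8 carries the trifluoromethyl group and a para-acetylphenyl ring, and it is bonded to the methylene carbon C1 and to the ring oxygen O7. C9 is the carbonyl carbon of the lactone, bonded to C1 and to O7. Each path cuts the ring across, breaking two opposite ring bonds in the same step and leaving two molecules. The fork lies in which pair of bonds goes.

The loss of carbon dioxide is written `CC(=O)c1ccc([C@:8]2(C(F)(F)F)[CH2:1][C:9](=O)[O:7]2)cc1>>CC(=O)c1ccc([C:8](C(F)(F)F)=[CH2:1])cc1.O=[C:9]=[O:7]`. Here C1-C9 and C8-O7 break, C1-C8 rises to a double bond and O7-C9 rises to a double bond. The carbon fragment that remains is the alkene `C=C(c1ccc(C(C)=O)cc1)C(F)(F)F`. The loss of a ketene is written `CC(=O)c1ccc([C@@:8]2(C(F)(F)F)[CH2:1][C:9](=O)[O:7]2)cc1>>CC(=O)c1ccc([C:8](C(F)(F)F)=[O:7])cc1.O=[C:9]=[CH2:1]`. This drawing starts from the mirror image of the lactone above, but either enantiomer can take either path. Here C1-C8 and O7-C9 break, C1-C9 rises to a double bond and C8-O7 rises to a double bond. The fragments are ketene and the trifluoromethyl ketone `CC(=O)c1ccc(C(=O)C(F)(F)F)cc1`. The two bonds that break on one path are the two that gain order on the other.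

How far have the breaking bonds come at each transition state, and do the two move evenly? How high is each barrier above the common reactant? What energy separates the reactant from each pair of products? Which atoms of the ring carry a different charge at the two saddle points?

Bond orders are Wiberg bond orders in the IAO basis and charges are IAO charges, at B3LYP-D3(BJ)/def2-SVP. Take the opening toward carbon dioxide: on average the two breaking bonds stand at 59% of their change in bond order at the transition state of the loss of carbon dioxide path. Take the opening toward ketene: on average the two breaking bonds stand at 62% of their change in bond order at the transition state of the loss of a ketene path.

With both saddle points reached, the climb from the common reactant is the next question. Energies are given in electronic energy at ωB97M-V/def2-TZVP//B3LYP-D3(BJ)/def2-SVP in the gas phase, unless something else is named, and a barrier is counted from the reactant at its lowest located minimum. In the calculation, from the loss of carbon dioxide path to the loss of a ketene path the barrier in electronic energy above the reactant at its lowest located minimum at ωB97M-V/def2-TZVP//B3LYP-D3(BJ)/def2-SVP in the gas phase goes up by 12.0 kcal/mol, from 46.6 kcal/mol to 58.6 kcal/mol. The loss of carbon dioxide path is favoured over the loss of a ketene path, of the paths computed. Beside these stands a second pair of barriers: the barrier in electronic energy above the reactant at its lowest located minimum at B3LYP-D3(BJ)/def2-SVP in the gas phase on the loss of a ketene path, 53.0 kcal/mol, is higher than that on the loss of carbon dioxide path, 38.5 kcal/mol. The separated products come next: the reaction energy in electronic energy between the separate, relaxed molecules of the two sides at ωB97M-V/def2-TZVP//B3LYP-D3(BJ)/def2-SVP in the gas phase on the loss of a ketene path, 32.6 kcal/mol, is higher than that on the loss of carbon dioxide path, -9.2 kcal/mol.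

How evenly do the two breaking bonds travel on each path? The synchronicity at the transition state of the loss of carbon dioxide path, 0.60, is smaller than that at the transition state of the loss of a ketene path, 0.98. Bond by bond, C8-O7 is further along than C1-C9 at the transition state of the loss of carbon dioxide path, whereas at the transition state of the loss of a ketene path, C1-C8 and O7-C9 are about equally far along. Where does each saddle point lie between reactant and products? The transition state of the loss of carbon dioxide path is central, and the transition state of the loss of a ketene path is late.

The charges at the saddle points give a further contrast, taken atom by atom around the ring. At the ring oxygen, the charge on O7 at the transition state of the loss of a ketene path, -0.45 e, is more positive than that at the transition state of the loss of carbon dioxide path, -0.52 e. At the carbonyl carbon, the charge on C9 at the transition state of the loss of a ketene path, 0.49 e, is more negative than that at the transition state of the loss of carbon dioxide path, 0.57 e. At the carbon that bears the trifluoromethyl group, the charge on C8 at the transition state of the loss of carbon dioxide path, 0.16 e, is more negative than that at the transition state of the loss of a ketene path, 0.29 e. The methylene carbon remains: the charge on C1 at the transition state of the loss of carbon dioxide path, -0.37 e, is more positive than that at the transition state of the loss of a ketene path, -0.43 e. Does the charge on C1 at the transition state go along with the barrier here?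

In this pair the lower barrier in electronic energy above the reactant at its lowest located minimum at ωB97M-V/def2-TZVP//B3LYP-D3(BJ)/def2-SVP in the gas phase goes with the less negative charge on C1 at the transition state.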